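`C=C(N)[N+:5](N)([O-:8])[CH2:9]C`

C9-O8 has to be made and C9-N5 has to be broken in `C=C(N)[N+:5](N)([O-:8])[CH2:9]C>>C=C(N)[N:5](N)[O:8][CH2:9]C`. The bonds that change in this step: a carbon-oxygen bond forms and a carbon-nitrogen bond breaks; the members of its class, steps that start from one molecule, drawn from a public data set and recomputed here, share this pattern. Of a structure only the changing bonds, and which of them have an atom in common, decide on membership; 10 non-hydrogen atoms is the largest member's size. The reactant is one overall neutral molecule with two formal charges: N5 carries the positive charge, and O8, bonded to N5 and to no other atom, carries the negative charge. N5 has four substituents. These are O8, an amino group, an ethyl group attached through its methylene carbon C9, and a vinyl carbon that bears a second amino group and a terminal methylene group. C9 bears two hydrogens and the methyl group of the ethyl unit, and N5 is its one bond partner among the heteroatoms. O8 and C9 are both attached to N5, so the two atoms of the new bond stand one atom apart in the reactant. In the product, C9-O8 is the new bond. O8 now bears N5 and the ethyl group, C9 now bears oxygen in place of nitrogen, and N5 now has three substituents: O8, the amino group and the vinyl carbon. Neither N5 nor O8 carries a formal charge in the product. Both barriers count from the minimum at the reactant end of the path, at B3LYP-D3(BJ)/def2-SVP in the gas phase, with geometries and harmonic frequencies of that level; in this class one molecule passes through the saddle point. Vibrations keep half a quantum each even at absolute zero: the zero-point energy; its change on the way to the saddle point goes into the barrier. This step's barrier is 57.0 kcal/mol in electronic energy and 54.6 kcal/mol with zero-point energy: a correction of -2.4 kcal/mol. Four in five of 137 counted steps of the class show a correction from -2.7 kcal/mol to -0.9 kcal/mol, median -2.1 kcal/mol; this step's correction lies inside that range. For a further step of the class: its electronic barrier less 2.1 kcal/mol, margin 1.2 kcal/mol: enough in at least four of five counted steps. Tried on this step: 57.0 kcal/mol with 2.1 kcal/mol taken off comes to 54.9 kcal/mol; the calculation gives 54.6 kcal/mol: 0.3 kcal/mol off, inside the margin.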